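Look at the two structures with me, the way the forecaster did. The forecaster thought first of a shift of a carbon from oxygen to its neighbouring nitrogen. You can read that off the drawing yourself. The reactant is `[H]/N=C(\N)[N:8](C)[O:6][CH2:9]N` and the product is `[H]/N=C(\N)[N+:8](C)([O-:6])[CH2:9]N`. The methylene carbon C9 carries an amino group and hangs on O6. O6 is bonded to N8, and N8 also bears a methyl group and the carbon of the guanidine unit. In this step C9-O6 breaks and C9-N8 forms, while the link between N8 and O6 stays drawn as it was. The three reacting atoms make up a ring of three at the transition state. In the product N8 has a formal positive charge and O6 a formal negative one.

How did the reasoning go from there? The forecaster reasoned that creating separated charges with no surroundings to steady them should cost a great deal of energy. It reasoned that the bridging carbon would take on cationic character, and that the lone pair of the amino group next to it would ease the passage. The forecaster argued that the lone pair of N8 would be partly tied up in the guanidine unit, which should work against the step. Weighing these against each other, the forecaster expected a high but passable climb. The forecaster judged that the product should lie above the reactant, so the transition state should look like the product. On the geometry, the new bond was expected to be fairly well formed and the old one substantially stretched.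

Now to what the calculation gives, starting with the geometry. Where does C9 stand with respect to nitrogen? The calculation puts C9-N8 measuring 2.20 Å at the transition state, and the forecast of 1.90 Å for C9-N8 was 0.30 Å too short. And with respect to oxygen? There the calculation gives C9-O6 measuring 2.16 Å, and the forecast of 1.98 Å for C9-O6 was 0.18 Å too short.

How far has each bond come at that point? A word on the terms: by bond order is meant the Wiberg bond order in the IAO basis, by charge the IAO charge, at B3LYP-D3(BJ)/def2-SVP. By the calculation, C9-N8 has made 23% of its change in bond order at the transition state, whereas C9-O6 has made 80% of its change in bond order. Over both bonds, on average the two forming and breaking bonds stand at 51% of their change in bond order. On the position of the saddle point along the path: the blind forecast that the transition state would be late does not hold: the transition state is central.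

That leaves the height of the climb. For the energies, the level is ωB97M-V/def2-TZVP//B3LYP-D3(BJ)/def2-SVP in the gas phase and the energies are given in electronic energy, unless something else is named; a barrier is counted from the minimum at the reactant end of the path. The calculation gives a barrier in electronic energy above the minimum at the reactant end of the path at ωB97M-V/def2-TZVP//B3LYP-D3(BJ)/def2-SVP in the gas phase that comes to 58.1 kcal/mol. On that height: the blind forecast of 38.0 kcal/mol for the barrier in electronic energy above the minimum at the reactant end of the path at ωB97M-V/def2-TZVP//B3LYP-D3(BJ)/def2-SVP in the gas phase was 20.1 kcal/mol too low.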